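In `CC[CH:9]=[N+:6]=[N-:5].C[C:3]1=[CH:2]C1>>CC[C@H:9]1[N:6]=[N:5][C@H:2]2C[C@@:3]12C` two bonds have to be made, C9-C3 and N5-C2. C9-N6 drops to a single bond, and C3-C2 drops to a single bond. As drawn, from left to right, this step is a 1,3-dipolar cycloaddition of a diazo compound to an alkene.

The diazo compound `CC[CH:9]=[N+:6]=[N-:5]` carries an ethyl group and one hydrogen on C9, and C9 is doubly bonded to N6. N6 bears the formal positive charge and is doubly bonded in turn to the terminal N5, which bears the formal negative charge. The other reactant, `C[C:3]1=[CH:2]C1`, is a cyclopropene, a three-membered ring of carbon atoms. C3 and C2 are its two alkene carbons, joined to each other by the double bond, and each is also joined to the unlabelled ring methylene carbon. C3 bears a methyl group and C2 bears a hydrogen.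

Both reactants therefore have two different ends, and the drawn product shows one pairing of them: the carbon end of the diazo unit, C9, joins the methyl-bearing C3, and the terminal nitrogen N5 joins the hydrogen-bearing C2. N6 gains no new partner and stays between C9 and N5. N6-N5 is drawn as a double bond on both sides of the arrow.

What is new in the product is a ring of five atoms, C9, N6, N5, C2 and C3, fused to the three-membered ring along C3-C2. The formal charges are gone. C9 now bears the ethyl group, its hydrogen, N6 and C3. C3 has four carbon neighbours and no hydrogen, and C2 has gained N5 and kept its hydrogen. The product is drawn with a defined configuration at C9, C2 and C3.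

B3LYP-D3(BJ)/def2-SVP for energies, geometries and harmonic frequencies alike, ideal gases at 298.15 K and 1 atm each; in this class two molecules meet at the saddle point, and barriers count from the separated molecules. A Gibbs free energy of activation adds to the electronic barrier the changes in zero-point energy, thermal enthalpy and, times minus the temperature, entropy. 6.7 kcal/mol in electronic energy, 21.0 kcal/mol in free energy: a correction of +14.3 kcal/mol. Two molecules become one unit at the saddle point, so free motion turns into vibration: the entropy term alone comes to +13.7 kcal/mol. In the 641 reactions counted for this class the median correction is +14.4 kcal/mol, four in five from +13.4 kcal/mol to +15.5 kcal/mol; here it lies inside that range. Among these reactions a correction of +14.4 kcal/mol brought the electronic barrier to the one in free energy, within a margin of 1.1 kcal/mol, in at least four cases in five. For this reaction the sum is 21.1 kcal/mol, the computed barrier 21.0 kcal/mol: a gap of 0.1 kcal/mol, inside the margin.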